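Start with the groups on the reacting atoms in `c1cc([C:9]#[CH:8])ccn1.C[S:2][OH:7]>>C[S@:2]([C:9](c1ccncc1)=[CH2:8])=[O:7]`. In the alkyne, C9 carries the pyridine ring, joined through the ring carbon opposite the ring nitrogen, and C8 is the terminal carbon with its one hydrogen. In the sulfenic acid, S2 carries a methyl group and O7, and O7 carries H7. The step drawn here, read from left to right, is a syn addition of a sulfenic acid to an alkyne over five centres, giving the vinyl sulfoxide. Which bonds must change, then? You can count them from the labels: two bonds form and one breaks. O7-H7 breaks, so O7 gives up its hydrogen. C8-H7 forms, and H7 is now on the terminal carbon. C9-S2 forms, and this new bond joins the sulfur to the ring-bearing carbon. What is new in the product? C8-C9, a triple bond in the alkyne, is drawn as a double bond, with C8 now a methylene end. The sulfur-oxygen bond is drawn double, and S2 now bears C9 and is drawn with a defined configuration. On geometries from B3LYP-D3(BJ)/def2-SVP throughout: electronic energies in the gas phase, with barriers from the separated molecules. +6.0 kcal/mol: by so much this step's barrier moves from B3LYP-D3(BJ)/def2-SVP, 6.1 kcal/mol, to ωB97M-V/def2-TZVP, 12.1 kcal/mol. Computed alike, 338 steps of its class show a median move of +6.1 kcal/mol; the middle eight tenths reach from +5.4 kcal/mol to +6.8 kcal/mol: this step lies inside that span. Take what B3LYP-D3(BJ)/def2-SVP gives for the barrier of a next step computed alike, add the class's median, and the result estimates the ωB97M-V/def2-TZVP barrier within an allowance of 0.7 kcal/mol: eight of ten or more of the counted steps lay inside. Taken as it is, this step's barrier at B3LYP-D3(BJ)/def2-SVP misses the one at ωB97M-V/def2-TZVP by 6.0 kcal/mol; the class's median added gives a sum of 12.2 kcal/mol, 0.1 kcal/mol away: within the allowance. The 338 steps counted include this step.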